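`CC[C@H:2](COC(C)=O)[C:4](=O)[N:3]=[N+:8]=[N-:7]>>CC[C@H:2](COC(C)=O)[N:3]=[C:4]=O.[N:8]#[N:7]`

`CC[CH:2](CC)[C:4](=O)[N:3]=[N+:8]=[N-:7]>>CC[CH:2](CC)[N:3]=[C:4]=O.[N:8]#[N:7]`

The two reactions drawn here belong to one class: read from left to right, each is a Curtius rearrangement.

One group separates the two reactions: C2 bears an acetoxymethyl group in the acetoxymethyl member and an ethyl group in the ethyl member. This group stands directly on C2, an atom at which one bond forms and another breaks. The acetoxymethyl group consists of a methylene carbon on C2, linked through oxygen to an acetyl group. The remaining substituents of C2 are the same in both members: a hydrogen and an ethyl group. C2 is a stereocentre in the acetoxymethyl member, and the ethyl member carries two identical ethyl groups there. Each reactant is an acyl azide: C2 is joined to the carbonyl carbon C4, and C4 is joined to the azide chain of N3, N8 and N7. In both reactions the C2-N3 bond forms, the C2-C4 bond breaks and the N3-N8 bond breaks. The C4-N3 bond rises to a double bond and the N7-N8 bond rises to a triple bond. Each reaction gives two products: an isocyanate, in which C2 stands on N3 and C4 links N3 to the carbonyl oxygen, and a molecule of dinitrogen made up of N8 and N7. The ester of the acetoxymethyl member stays intact in its isocyanate.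

The energies in both media rest on the geometries optimised in the gas phase; two barriers that lie 1.0 kcal/mol or less apart count as too close to call; the zero of both barriers is the reactant at its lowest located minimum; the numbers compared are electronic energies at B3LYP-D3(BJ)/def2-SVP. In the gas phase one finds a barrier of 35.2 kcal/mol for the acetoxymethyl member and of 33.4 kcal/mol for the ethyl member: the two lie 1.8 kcal/mol apart, and the ethyl member has the lower barrier. The acetoxymethyl member's barrier stands at 34.4 kcal/mol and the ethyl member's at 32.7 kcal/mol in a conductor-like polarizable continuum model of toluene, a gap of 1.7 kcal/mol with the ethyl member as the lower. Set against the gas phase, the conductor-like model of toluene moves the acetoxymethyl member's barrier by -0.8 kcal/mol and the ethyl member's by -0.7 kcal/mol; the ethyl member's barrier less the acetoxymethyl member's makes a gap of -1.8 kcal/mol before the change and of -1.7 kcal/mol after, a move of 0.1 kcal/mol. Over 238 counted pairs, made of 183 reactions of this class, the sizes of the moves have these medians: 0.8 kcal/mol for a barrier, 0.1 kcal/mol for a gap; for eight of ten gaps the move is 0.3 kcal/mol or less; 100 of the pairs have a gap that is called in the gas phase: in the conductor-like model of toluene the order is kept in 91 of these, turned round in none and too close to call in 9; this pair is among those counted. Where a further pair of the class comes in, the estimate of the gap in the conductor-like model of toluene is the gap in the gas phase, to within 0.3 kcal/mol in eight cases of ten; the barriers themselves move at least twice as far: 0.8 kcal/mol in the median against 0.1 kcal/mol; the 0.3 kcal/mol comes from the spread of the gaps' moves and says nothing of the error of the continuum model. This pair's own move of the gap, 0.1 kcal/mol, lies within the 0.3 kcal/mol that covers eight cases of ten; the pair's order holds: the ethyl member has the lower barrier in the gas phase and in the conductor-like model of toluene.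

How often such an estimate holds was counted on some computed cases of the class; for further cases it may hold less often.

The gas-phase barriers are better taken from ωB97M-V/def2-TZVP, which on the same geometries gives 27.2 kcal/mol for the acetoxymethyl member and 25.6 kcal/mol for the ethyl member.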